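`CC(C)(C)[C:1]#[N+:3][S-:9].CS[CH:6]=[CH2:4]>>CS[C@@H:6]1[S:9][N:3]=[C:1](C(C)(C)C)[CH2:4]1`

`[CH:1]#[N+:3][S-:9].CS[CH:6]=[CH2:4]>>CS[C@@H:6]1[S:9][N:3]=[CH:1][CH2:4]1`

The two reactions shown share their class: either one, taken from left to right as drawn, is a 1,3-dipolar cycloaddition of a nitrile sulfide to an alkene.

The tert-butyl member and the hydrogen member share one left-hand partner: the alkene with its double bond between C4 and C6, in which C4 is the methylene end and C6 carries the methylsulfanyl group. Beside it on the left-hand side stands the nitrile sulfide, the chain C1, N3, S9, with a formal positive charge on N3 and a formal negative charge on S9. The right-hand side of each reaction is one neutral molecule with a five-membered ring. The atoms of that ring are C1, N3, S9, C6 and C4. Two bonds are new there: C1-C4 forms, and S9-C6 forms. No bond of the left-hand side is gone entirely. C4-C6 drops to a single bond, and C1-N3, drawn triple on the left-hand side, is drawn double on the right-hand side. The one group that is changed sits on C1: a tert-butyl group in the tert-butyl member, a hydrogen atom in the hydrogen member. On both sides of each reaction it is bonded directly to C1, an atom whose bonds change; on the right-hand side C1 is a ring atom.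

The same structures, those optimised at B3LYP-D3(BJ)/def2-SVP, are used at both levels; right-hand side less left-hand side, taken between the separate, relaxed molecules of the two sides: that is either member's reaction energy; the reaction energies compared are electronic ones, for the gas phase; lower means further towards the negative; at 1.0 kcal/mol or less apart, two reaction energies are too close to call. Taken at B3LYP/def2-SVP, the reaction energy is -34.5 kcal/mol in the tert-butyl member's case and -40.3 kcal/mol in the hydrogen member's, so that the hydrogen member lies 5.8 kcal/mol lower. The tert-butyl member has a reaction energy of -46.1 kcal/mol at B3LYP-D3(BJ)/def2-SVP, the hydrogen member one of -48.3 kcal/mol; the hydrogen member's reaction energy is the lower of the two, by 2.2 kcal/mol. The difference, the hydrogen member's reaction energy less the tert-butyl member's, is what a formal exchange would cost or give: the hydrogen member's reaction forwards together with the tert-butyl member's backwards. On going from B3LYP/def2-SVP to B3LYP-D3(BJ)/def2-SVP the reaction energy of the tert-butyl member shifts by -11.6 kcal/mol, the one of the hydrogen member by -8.0 kcal/mol; that takes the difference from -5.8 kcal/mol to -2.2 kcal/mol: a change of 3.6 kcal/mol. The count for this class covers 1,143 pairs built from 638 reactions: the median sizes are 10.1 kcal/mol for the shift of a reaction energy and 0.8 kcal/mol for the change of a difference; in eight pairs out of ten the change stays at 1.9 kcal/mol or less; for the 887 pairs that can be ranked at B3LYP/def2-SVP, the ranking at B3LYP-D3(BJ)/def2-SVP is the same in 799, reversed in 6 and too close to call in 82; this pair is one of the pairs counted for the class. In the case of one more pair from this class, take the difference as it stands at B3LYP/def2-SVP and use that value at B3LYP-D3(BJ)/def2-SVP: eight pairs out of ten stay within 1.9 kcal/mol; in 799 of the 887 ranked pairs the lower member stays the same; for a single reaction energy the median shift is 10.1 kcal/mol: at least twice a difference's 0.8 kcal/mol; whether either level is right in itself, these counts do not say. In this pair the difference changes by 3.6 kcal/mol, outside the rule's 1.9 kcal/mol; and the hydrogen member keeps the lower reaction energy from B3LYP/def2-SVP to B3LYP-D3(BJ)/def2-SVP.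

How often such an estimate holds was counted on some computed cases of the class; for further cases it may hold less often.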